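Here are the bonds we have to make and the ones we have to give up: `O=C1CC/[N+:7](=[CH:9]/c2ccc(Br)cc2)[N-:2]1.[CH2:1]=[O:8]>>O=C1CC[N:7]2[C@H:9](c3ccc(Br)cc3)[CH2:1][O:8][N:2]12`. C9-C1 forms and N2-O8 forms. C9-N7 drops to a single bond, and C1-O8 drops to a single bond as well.

Let us walk round the left side of the board. We have a five-membered ring with a ring carbonyl group, two methylene groups and two neighbouring nitrogens. N7 carries a formal positive charge and N2 a formal negative charge. Outside the ring, N7 is double-bonded to C9, and C9 bears the bromophenyl group. The partner is formaldehyde, with C1 as its carbon and O8 as its oxygen. On the right side both formal charges are gone. N7, C9, C1, O8 and N2 now make a second five-membered ring, which shares both nitrogens with the old ring, and C1 has become a methylene group between C9 and O8.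

The step drawn here, read from left to right, is a 1,3-dipolar cycloaddition of an azomethine imine to a carbonyl group. This way round is one of two ways in which these two partners could add; calculation alone does not settle which way such partners take in an experiment.

We optimise the saddle point and the minima on both sides at B3LYP-D3(BJ)/def2-SVP, and every other level here is a single point on those geometries. How high does the saddle point stand above the two separate molecules? What reaction energy lies between the two sides? And how far do these numbers differ from one level to the next?

We take the geometry's own level to begin. The setting, unless another is named: electronic energy, B3LYP-D3(BJ)/def2-SVP, the gas phase, with a barrier measured from the separated molecules. The calculation gives a 19.8 kcal/mol barrier above the separated molecules, in electronic energy at B3LYP-D3(BJ)/def2-SVP in the gas phase. Beside it on the board goes a reaction energy that comes to 13.7 kcal/mol between the separate, relaxed molecules of the two sides, in electronic energy at B3LYP-D3(BJ)/def2-SVP in the gas phase.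

Now the single points, one level at a time, starting with PBE0-D3(BJ)/def2-TZVP. Here the calculation has a 19.9 kcal/mol barrier above the separated molecules, in electronic energy at PBE0-D3(BJ)/def2-TZVP//B3LYP-D3(BJ)/def2-SVP in the gas phase. Next to that we write a reaction energy that comes to 10.0 kcal/mol between the separate, relaxed molecules of the two sides, in electronic energy at PBE0-D3(BJ)/def2-TZVP//B3LYP-D3(BJ)/def2-SVP in the gas phase. In electronic energy in the gas phase, the change from B3LYP-D3(BJ)/def2-SVP to PBE0-D3(BJ)/def2-TZVP//B3LYP-D3(BJ)/def2-SVP moves the barrier, counted from the separated molecules, by 0.1 kcal/mol: the two values count as about the same.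

The next name on our list is ωB97M-V/def2-TZVP. This single point delivers a 20.5 kcal/mol barrier above the separated molecules, in electronic energy at ωB97M-V/def2-TZVP//B3LYP-D3(BJ)/def2-SVP in the gas phase. The second entry in its column is a reaction energy that comes to 6.7 kcal/mol between the separate, relaxed molecules of the two sides, in electronic energy at ωB97M-V/def2-TZVP//B3LYP-D3(BJ)/def2-SVP in the gas phase. In electronic energy in the gas phase, the change from B3LYP-D3(BJ)/def2-SVP to ωB97M-V/def2-TZVP//B3LYP-D3(BJ)/def2-SVP moves the barrier, counted from the separated molecules, by 0.7 kcal/mol: the two values count as about the same.

Our final column belongs to ωB97X-D/def2-TZVP. The calculation now returns a 23.0 kcal/mol barrier above the separated molecules, in electronic energy at ωB97X-D/def2-TZVP//B3LYP-D3(BJ)/def2-SVP in the gas phase. Its partner entry is a reaction energy that comes to 11.0 kcal/mol between the separate, relaxed molecules of the two sides, in electronic energy at ωB97X-D/def2-TZVP//B3LYP-D3(BJ)/def2-SVP in the gas phase. In electronic energy in the gas phase, the change from B3LYP-D3(BJ)/def2-SVP to ωB97X-D/def2-TZVP//B3LYP-D3(BJ)/def2-SVP raises the barrier, counted from the separated molecules, by 3.2 kcal/mol.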